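The forecaster could see the two structures, the bonds that change, the level and the medium. It could see no number of the calculation: no energy, no length, no bond order.

What do the drawn structures offer? Partner A is `[CH2:1]=N`, which bears C1 and H1, and partner B is `[H]/N=[CH:9]\[N:5](C)C=C`, which bears N5 and C9. C1 carries H1 and is double-bonded to its nitrogen. C9 is bonded to N5, and N5 also bears a methyl group and a vinyl group. Two bonds form, C1-C9 and N5-H1, and two break, H1-C1 and N5-C9. The reacting atoms C1, H1, N5 and C9 form a ring of four atoms at the transition state. On the product side C1 and C9 stand bonded in one molecule, each still double-bonded to its nitrogen, and N5 carries the former H1 beside its methyl and vinyl groups.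

What would someone with only these structures make of the step? The forecaster judged the step a concerted four-centre exchange. The forecaster pictured one coupled motion through that small ring. The forecaster reasoned that poor orbital overlap and a forced, sharply bent hydrogen transfer would weigh on the barrier. To the forecaster the hydrogen should stand a little further from the carbon it leaves than from the nitrogen it approaches, since the carbon-hydrogen bond should stretch more readily than the forming nitrogen-hydrogen bond would compress. The forecaster reasoned that a step close to thermoneutral with synchronous bond reorganisation should have a central transition state.

How high is the climb in the calculation? Barriers are counted from the separated molecules; unless something else is named they are given in electronic energy, in the gas phase, at ωB97M-V/def2-TZVP//B3LYP-D3(BJ)/def2-SVP. The step as a whole carries a 3.4 kcal/mol reaction energy in electronic energy between the separate, relaxed molecules of the two sides at ωB97M-V/def2-TZVP//B3LYP-D3(BJ)/def2-SVP in the gas phase. As for what the climb costs each partner, the 46.8 kcal/mol of electronic energy to distort partner A, the 31.1 kcal/mol of electronic energy to distort partner B and the electronic interaction energy of 1.9 kcal/mol between them add up to the barrier of 79.8 kcal/mol in electronic energy above the separated molecules at B3LYP-D3(BJ)/def2-SVP in the gas phase. The reference figure for the step is an 83.9 kcal/mol barrier in electronic energy above the separated molecules at ωB97M-V/def2-TZVP//B3LYP-D3(BJ)/def2-SVP in the gas phase. The blind forecast of 46.0 kcal/mol for the barrier in electronic energy above the separated molecules at ωB97M-V/def2-TZVP//B3LYP-D3(BJ)/def2-SVP in the gas phase lies 37.9 kcal/mol under the calculated value.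

Where does the hydrogen stand at the saddle point? The optimised structure has a single imaginary frequency of 1242i cm-1. The carbon side of the transfer has H1-C1 measuring 1.11 Å at the reactant end of the path and H1-C1 measuring 1.64 Å at the transition state. The forecast of 1.40 Å for H1-C1 is 0.24 Å shorter than the calculated value. The nitrogen side has N5-H1 measuring 1.01 Å at the product end of the path and N5-H1 measuring 1.15 Å at the transition state. The forecast of 1.30 Å for N5-H1 is 0.15 Å longer than the calculated value.

What of the two bonds between the heavier atoms? The breaking bond has N5-C9 measuring 1.39 Å at the reactant end of the path and N5-C9 measuring 1.68 Å at the transition state. The forming bond has C1-C9 measuring 1.49 Å at the product end of the path and C1-C9 measuring 2.12 Å at the transition state.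

Which way does charge move between the partners? The bond orders are of Wiberg's kind, in the IAO basis and the charges are IAO charges, at B3LYP-D3(BJ)/def2-SVP. Partner B has given up 0.10 e of charge at the transition state, and partner A has taken up 0.10 e of charge at the transition state. Turning to the frontier orbitals of the separate partners, the gap from the HOMO of partner A to the LUMO of partner B at B3LYP-D3(BJ)/def2-SVP, 7.0 eV, is larger than the gap from the HOMO of partner B to the LUMO of partner A at B3LYP-D3(BJ)/def2-SVP, 5.5 eV.

Which motion carries the imaginary mode? H1-C1 makes up 64% of the stretching of the four forming and breaking bonds in the imaginary mode, and N5-H1 makes up 33% of the stretching of the four forming and breaking bonds in the imaginary mode. The remaining shares are C1-C9 makes up 2% of the stretching of the four forming and breaking bonds in the imaginary mode and N5-C9 makes up 1% of the stretching of the four forming and breaking bonds in the imaginary mode.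

How far has each bond come at the saddle point? On the hydrogen's two bonds, H1-C1 has made 74% of its change in bond order at the transition state, and N5-H1 has made 63% of its change in bond order. On the two bonds between heavier atoms, C1-C9 has made 33% of its change in bond order, and N5-C9 has made 40% of its change in bond order. The forecaster's guess of synchronous bond reorganisation does not hold: the hydrogen's bonds are well ahead of those between the heavier atoms. The four forming and breaking bonds have made 53% of their change in bond order on average. The blind forecast that the transition state would be central holds: the saddle point is central.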